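The bonds to be made and broken are read from the labelled reaction `CC(C)(C)Oc1ccc[c:9](-[c:4]2[n:1][o:6][c:5](=O)[o:8]2)c1>>CC(C)(C)Oc1ccc[c:9]([N:1]=[C:4]=[O:8])c1.O=[C:5]=[O:6]`. One bond forms, C9-N1, and three break: C9-C4, N1-O6 and C5-O8. The step drawn here, read from left to right, is a loss of carbon dioxide from a dioxazolone to an isocyanate (the Lossen type).

The reactant is a benzene ring with two substituents. The dioxazolone ring is attached at C9 through its carbon C4, and a tert-butoxy group stands through its oxygen on the ring carbon meta to C9. The two benzene ring carbons next to C9 each carry a hydrogen. The dioxazolone ring has five atoms, which run C4, N1, O6, C5, O8 and close from O8 back to C4. C4 is bonded to C9, N1 and O8. N1 carries no substituent, and its two neighbours are C4 and O6. O6 links N1 to C5, and O8 links C5 to C4. C5 is a carbonyl carbon, bearing one oxygen outside the ring beside the ring oxygens O6 and O8.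

The account of the step can go atom by atom. At N1, C9-N1 forms and N1-O6 breaks, so this nitrogen exchanges an oxygen partner for the aryl carbon. At C4, C9-C4 breaks, and C4-O8 rises to a double bond. At C5, C5-O8 breaks, and O6-C5 rises to a double bond. Two bonds of the five-membered ring are cut, so the ring comes apart into two fragments. C4, N1 and O8 stay with the aryl group as the isocyanate chain, now joined to C9 through nitrogen. C5 and O6 depart with the carbonyl oxygen, and C5 then stands between two doubly bonded oxygens. The tert-butoxy group and the benzene ring keep all their bonds, and none of these appears among the changes. The drawn structures fix which bonds change, and how far each has come at a given point of the path is a question for the calculation. The two products are the aryl isocyanate, with the tert-butoxy group still meta to C9, and carbon dioxide.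

At B3LYP-D3(BJ)/def2-SVP in the gas phase: electronic energies, counted from the minimum at the reactant end of the path; a bond's progress is the share made of its change in Wiberg bond order between the path's two ends. This step's barrier is 41.8 kcal/mol and its reaction energy -46.3 kcal/mol. The saddle point has C9-N1 at 2.15 Å (bond order 0.17), C9-C4 at 1.53 Å (bond order 0.85), N1-O6 at 1.96 Å (bond order 0.33) and C5-O8 at 2.11 Å (bond order 0.21). There the four forming and breaking bonds have come 45% of their way on the mean; in its class, 206 steps computed alike, the median is 45% and eight of ten lie between 44% and 46%: this step lies at that median. Up to a reaction energy of -46.1 kcal/mol, their median, these steps make up the more downhill half, with saddle points at a median of 45%; the other half at 45%: within a point of each other: in this class the two halves do not part; this step is of the more downhill half. Beside two other classes computed alike, from the most downhill on, each with its median reaction energy and the median of how far the bonds have come at its saddle points: this step's own class, 206 steps: -46.1 kcal/mol, 45%; 174 steps of the kind a 6 pi electrocyclic ring closure: -22.7 kcal/mol, 40%; 181 steps of the kind a retro-Diels-Alder loss of an alkyne from a 7-oxanorbornadiene to a furan: +11.1 kcal/mol, 60%. On a next step of this step's class allow for one point to either side of the class's median: eight of ten or more of its steps lie within that.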